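Notes to self on what "the barrier" means, worked through one saddle point.

Start with the drawing. In `O=c1o[cH:1][cH:5][cH:3][c:8]1Cl`, C8 carries the chlorine and is bonded to the ring carbonyl carbon, while C1 carries a hydrogen and is bonded to the ring oxygen. C5 and C3 lie between those two carbons, each with its own hydrogen. In `Br[C:6]#[CH:7]`, C6 carries the bromine and C7 carries a hydrogen.

The whole step as drawn is `O=c1o[cH:1][cH:5][cH:3][c:8]1Cl.Br[C:6]#[CH:7]>>O=C1O[C@H:1]2[CH:5]=[CH:3][C@:8]1(Cl)[C:6](Br)=[CH:7]2`.

As drawn, from left to right, this step is a Diels-Alder reaction of a 2-pyrone with an alkyne.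

Two bonds form, C8-C6 and C1-C7. C8 still holds the chlorine in the product and C6 still holds the bromine, so the two halogens end up on neighbouring carbons. The ring oxygen and the carbonyl carbon stay in place between C1 and C8. The product `O=C1O[C@H:1]2[CH:5]=[CH:3][C@:8]1(Cl)[C:6](Br)=[CH:7]2` has C3-C5 and C6-C7 as its two carbon-carbon double bonds.

Now the open questions. How high is this one saddle point? How far does that number move from one kind of energy to the next? And how far does it move between levels on the same geometries?

First the ground rules for these notes: energies are given in electronic energy at ωB97M-V/def2-TZVP//B3LYP-D3(BJ)/def2-SVP in the gas phase, unless something else is named, and a barrier is counted from the separated molecules. On that footing, the saddle point has a barrier of 22.9 kcal/mol in electronic energy above the separated molecules at ωB97M-V/def2-TZVP//B3LYP-D3(BJ)/def2-SVP in the gas phase.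

Zero-point energy is the vibrational energy that a molecule keeps even in its lowest vibrational state. With that term included, the calculation arrives at a barrier of 23.4 kcal/mol in electronic energy with zero-point energy above the separated molecules at ωB97M-V/def2-TZVP//B3LYP-D3(BJ)/def2-SVP in the gas phase. Enthalpy comes next, with a barrier of 22.8 kcal/mol in enthalpy above the separated molecules at ωB97M-V/def2-TZVP//B3LYP-D3(BJ)/def2-SVP in the gas phase. Free energy brings a barrier of 35.0 kcal/mol in free energy (harmonic, 1 atm) above the separated molecules at ωB97M-V/def2-TZVP//B3LYP-D3(BJ)/def2-SVP in the gas phase. The low-mode treatment gives a barrier of 35.4 kcal/mol in free energy (low modes after Grimme, 1 atm) above the separated molecules at ωB97M-V/def2-TZVP//B3LYP-D3(BJ)/def2-SVP in the gas phase. Then comes the change of standard state, first for the harmonic case, with a barrier of 33.1 kcal/mol in free energy (harmonic, 1 M) above the separated molecules at ωB97M-V/def2-TZVP//B3LYP-D3(BJ)/def2-SVP in the gas phase. The low-mode case on that standard state has a barrier of 33.5 kcal/mol in free energy (low modes after Grimme, 1 M) above the separated molecules at ωB97M-V/def2-TZVP//B3LYP-D3(BJ)/def2-SVP in the gas phase.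

Now keep the geometries as they are and change the method. Side by side, the barrier in electronic energy above the separated molecules in the gas phase, always with the saddle point and the minima on both sides as optimised at B3LYP-D3(BJ)/def2-SVP, comes to 17.4 kcal/mol at B3LYP-D3(BJ)/def2-SVP, 20.6 kcal/mol at B3LYP-D3(BJ)/def2-TZVP, 20.4 kcal/mol at M06-2X/6-31G(d), 15.5 kcal/mol at PBE0-D3(BJ)/def2-SVP and 22.9 kcal/mol at ωB97M-V/def2-TZVP. Each shift is worth writing down on its own. First, set against B3LYP-D3(BJ)/def2-SVP, B3LYP-D3(BJ)/def2-TZVP//B3LYP-D3(BJ)/def2-SVP raises the barrier, counted from the separated molecules, by 3.2 kcal/mol, both in electronic energy in the gas phase. Next, set against B3LYP-D3(BJ)/def2-SVP, M06-2X/6-31G(d)//B3LYP-D3(BJ)/def2-SVP raises the barrier, counted from the separated molecules, by 3.0 kcal/mol, both in electronic energy in the gas phase. The third one: set against B3LYP-D3(BJ)/def2-SVP, PBE0-D3(BJ)/def2-SVP//B3LYP-D3(BJ)/def2-SVP lowers the barrier, counted from the separated molecules, by 1.9 kcal/mol, both in electronic energy in the gas phase.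

Where does the step lead? The path has a reaction energy in electronic energy between the minima at the two ends of the path at B3LYP-D3(BJ)/def2-SVP in the gas phase that comes to -34.6 kcal/mol. The same path has a reaction energy in electronic energy between the minima at the two ends of the path at ωB97M-V/def2-TZVP//B3LYP-D3(BJ)/def2-SVP in the gas phase that comes to -38.4 kcal/mol.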